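How far apart do two kinds of calculation put the barrier of this step, and what should I allow for on a next step of its kind?

Let us begin at the drawing and look at what sits on the reacting atoms: `CC(C)/[CH:2]=[NH+:9]/[CH-:1]C.O[CH3:3]>>CC(C)[CH2:2][NH:9][CH:1](C)[CH2:3]O`. The steps of one class all share one pattern of changing bonds between the same elements; in this step a carbon-carbon bond forms, a carbon-hydrogen bond forms, a carbon-hydrogen bond breaks and a carbon-nitrogen double bond becomes a single bond; the members are steps that start from two molecules, taken from a public data set and computed anew. The sorting looks at the changing bonds and at which of them share an atom, at nothing beyond in the molecules; the members hold up to 10 non-hydrogen atoms.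

In `C[CH-:1]/[NH+:9]=[CH:2]/C(C)C`, C1 bears a methyl group and one hydrogen, and it carries a formal negative charge. Its neighbour N9 bears one hydrogen and a formal positive charge, and a double bond joins N9 to C2. C2 bears one hydrogen and an isopropyl group. The two carbons on N9 are the two ends of this molecule that react. The partner, `[CH3:3]O`, is methanol: C3 bears the hydroxyl group and three hydrogens, and H3 is the hydrogen that reacts.

Between these atoms, C1-C3 forms, C3-H3 breaks and C2-H3 forms, which hands H3 from C3 to C2, and C2-N9 drops to a single bond. At the saddle point, C1, C3, H3, C2 and N9 make up a ring of five reacting atoms. In the product, `CC(C)[CH2:2][NH:9][CH:1](C)[CH2:3]O`, C1 bears a hydroxymethyl group, C2 is a methylene carrying the isopropyl group, and N9 is an amine nitrogen with no formal charge.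

Barriers from the separated molecules, in electronic energy, in the gas phase, on geometries optimised at B3LYP-D3(BJ)/def2-SVP. The barrier of this step: 26.8 kcal/mol at B3LYP-D3(BJ)/def2-SVP; 29.9 kcal/mol at ωB97M-V/def2-TZVP; the move, +3.1 kcal/mol. Its class, 78 steps computed alike, has a median of +3.1 kcal/mol for that change, with eight of ten from +1.0 kcal/mol to +6.3 kcal/mol: this step lies inside that span. Here the allowance outweighs the class's median move, +3.1 kcal/mol; what carries over to a next step computed alike is the barrier at B3LYP-D3(BJ)/def2-SVP plus the class's median, with an allowance of 3.2 kcal/mol, as an estimate of the barrier at ωB97M-V/def2-TZVP: it held in eight of ten or more of these steps. If nothing is added, this step's barrier at B3LYP-D3(BJ)/def2-SVP is 3.1 kcal/mol off the one at ωB97M-V/def2-TZVP; adding the median gives 29.9 kcal/mol and leaves 0.0 kcal/mol: within the allowance. This step is one of the 78 steps counted.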